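What the forecaster could see were the structures, the bonds that change, the level and the medium. What it could not see was any number from the calculation. The drawn reaction is `N=[C:7]=[N:1][C:9](=O)[CH3:2]>>[H]/N=[C:7](\[N:1]=[C:9]=O)[CH3:2]`.

What happens to the atoms? In the reactant the methyl carbon C2 is bonded to the carbonyl carbon C9, C9 is bonded to N1, and N1 is bonded to C7, the central carbon of the carbodiimide. In the product C2 stands on C7, and C9 has become the central carbon of an isocyanate on N1. So C2-C7 forms and C2-C9 breaks, while C9-N1 rises to a double bond and N1-C7 drops to a single bond. At the transition state the reacting atoms form a ring of four atoms.

How high should the barrier to such a shift be? The forecaster reasoned that the methyl group would find no good orbital help in a concerted shift. It expected the methyl to be partly detached from both carbons at the saddle point. It thought the ring of four atoms would force poor overlap. The forecaster argued that both features would push the barrier up. It expected some relief from the lone pair on N1. It reasoned that charge could spread over the ring.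

What should the transition state look like? The forecaster judged that the product would lie close in energy to the reactant, perhaps a little lower. It concluded that the transition state should be nearly symmetric. It expected the two partial bonds to be near each other in length, with the breaking C2-C9 marginally shorter than the forming C2-C7. The forecaster judged the position to be central.

What does the calculation say about the energy? Unless something else is named, an energy here is an electronic energy at ωB97M-V/def2-TZVP on geometries from B3LYP-D3(BJ)/def2-SVP in the gas phase, and a barrier is counted from the minimum at the reactant end of the path. The step comes with a reaction energy of -10.9 kcal/mol in electronic energy between the minima at the two ends of the path at ωB97M-V/def2-TZVP//B3LYP-D3(BJ)/def2-SVP in the gas phase. At this level the product lies further below the reactant than the forecaster expected. For the climb itself, the calculation gives a barrier of 67.7 kcal/mol in electronic energy above the minimum at the reactant end of the path at ωB97M-V/def2-TZVP//B3LYP-D3(BJ)/def2-SVP in the gas phase. The blind forecast of 48.0 kcal/mol for the barrier in electronic energy above the minimum at the reactant end of the path at ωB97M-V/def2-TZVP//B3LYP-D3(BJ)/def2-SVP in the gas phase came out 19.7 kcal/mol too low.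

Now the two bonds at the methyl carbon. The path ends with C2-C7 measuring 1.51 Å at the product end of the path. The optimised structure has C2-C7 measuring 2.05 Å at the transition state; the forecast of 2.05 Å for C2-C7 came out exactly right, which counts as a hit. The path starts with C2-C9 measuring 1.51 Å at the reactant end of the path. The optimised structure then has C2-C9 measuring 1.92 Å at the transition state, and the forecast of 2.00 Å for C2-C9 came out 0.08 Å too long, which counts as a hit. C2-C7 at the transition state, 2.05 Å, is longer than C2-C9, 1.92 Å.

What kind of motion crosses the saddle point? The calculation finds a single imaginary frequency of 878i cm-1, and the path has a single stage. Of the stretching of the two forming and breaking bonds in the imaginary mode, C2-C7 makes up 51%.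

What do the charges and the bonds of the ring look like on the way? By bond order is meant the Wiberg bond order in the IAO basis, by charge the IAO charge, at B3LYP-D3(BJ)/def2-SVP. For C2 the path runs from -0.44 e on C2 at the reactant end of the path to -0.58 e on C2 at the transition state. For C9 it runs from 0.46 e on C9 at the reactant end of the path to 0.52 e on C9 at the transition state. For C7 it runs from 0.36 e on C7 at the reactant end of the path to 0.41 e on C7 at the transition state. The bonds at the methyl carbon come out with a C2-C7 bond order of 0.37 and a C2-C9 bond order of 0.45. The bonds through N1 come out with a C9-N1 bond order of 1.34 and an N1-C7 bond order of 1.28.

How far along the path does the transition state stand? C2-C7 stands at 36% of its change in bond order, and C2-C9 stands at 55% of its change in bond order. The two forming and breaking bonds have made 45% of their change in bond order on average. The blind forecast that the transition state would be central holds: the transition state is central.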